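`CO[C:2]1=[C:4](Br)[C@@H:8]2CC[C@H:6]1[C:1]2=[O:9]`

The methoxy group sits on C2 and the bromine on C4, the two ends of a carbon-carbon double bond; C2 is bonded to C6 and C4 to C8. C6 and C8 each carry one hydrogen, and each is bonded to the carbonyl carbon C1, which bears O9. The reaction as drawn is `CO[C:2]1=[C:4](Br)[C@@H:8]2CC[C@H:6]1[C:1]2=[O:9]>>CO[C:2]1=[CH:6]CC[CH:8]=[C:4]1Br.[C-:1]#[O+:9]`. The step drawn here, read from left to right, is a cheletropic loss of carbon monoxide from a cyclic ketone to a diene. The left side is one molecule, a bicyclic ketone in which C1 forms a one-carbon bridge between C6 and C8, and two methylene groups form a second bridge between the same atoms. The right side is two molecules. One is a six-membered ring with two carbon-carbon double bonds, the diene `CO[C:2]1=[CH:6]CC[CH:8]=[C:4]1Br`, which carries the methoxy group and the bromine. The other is carbon monoxide, `[C-:1]#[O+:9]`, with a formal negative charge on C1 and a formal positive charge on O9. Two bonds are gone on the product side: C8-C1 and C6-C1. C8-C4 rises to a double bond, and so does C2-C6, while C4-C2 drops to a single bond. C1-O9, drawn double in the ketone, is drawn triple in carbon monoxide.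

Reaction energies are differences between the separate, relaxed molecules of the two sides; the energies are electronic, in the gas phase; the two levels differ in how the energy is computed, not in the structures: the geometries are those of B3LYP-D3(BJ)/def2-SVP. At B3LYP-D3(BJ)/def2-SVP this step's reaction energy is 10.0 kcal/mol; at ωB97M-V/def2-TZVP it is 6.0 kcal/mol, a shift of -4.0 kcal/mol. Among the 454 steps counted for this class, the shift has a median of -4.6 kcal/mol, eight of ten from -6.5 kcal/mol to -3.4 kcal/mol; among those counted, this step lies inside that span. For a further step of this class, the estimate of the reaction energy at ωB97M-V/def2-TZVP is the value at B3LYP-D3(BJ)/def2-SVP less 4.6 kcal/mol; 1.9 kcal/mol is the margin, as far as that span reaches from the median; the margin tells how well the one level can stand in for the other in this class, not how accurate either is. Worked on this step, 10.0 kcal/mol less 4.6 kcal/mol makes 5.4 kcal/mol; at ωB97M-V/def2-TZVP the calculation gives 6.0 kcal/mol, 0.6 kcal/mol away, inside the margin.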